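The nitro group comes first. In `O=[N+]([O-])[c:4]1nc[cH:2][n:3][n:8]1` it sits on C4, a ring carbon next to N8. The ring has six atoms, three of them nitrogen. N8 is bonded to N3, N3 is bonded to C2, and C2 carries a hydrogen. Now the partner, `[CH:9]#[C:5]CC(OC)OC`. C9 is the alkyne end with the hydrogen. C5 carries the methylene group, and that leads on to the carbon with the two methoxy groups.

I write the step out: `O=[N+]([O-])[c:4]1nc[cH:2][n:3][n:8]1.COC(C[C:5]#[CH:9])OC>>COC(C[c:5]1[cH:2]cn[c:4]([N+](=O)[O-])[cH:9]1)OC.[N:3]#[N:8]`. So C4 meets C9, and C2 meets C5. C4-C9 and C2-C5 are the two new bonds. C4-N8 breaks, N3-C2 breaks, and N3 and N8 leave as dinitrogen. As drawn, from left to right, this step is a Diels-Alder reaction of a triazine or pyridazine with an alkyne in which dinitrogen leaves in the same kinetic step. From the saddle point the path followed at this level leads down to the aromatic ring and dinitrogen and passes the bicyclic adduct's geometry without stopping at a minimum.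

The saddle point and the minima on both sides were optimised at B3LYP-D3(BJ)/def2-SVP. Every other level is a single point on those structures. How high is the barrier at each level? How large is each shift? I need an energy now. Unless the sentence names something else, read every energy as electronic energy at B3LYP-D3(BJ)/def2-SVP in the gas phase and every barrier as measured from the separated molecules.

The calculation gives a 12.7 kcal/mol barrier above the separated molecules, in electronic energy at B3LYP-D3(BJ)/def2-SVP in the gas phase. I take the other levels one functional at a time. The first single point brings a 21.9 kcal/mol barrier above the separated molecules, in electronic energy at B3LYP/6-31G(d)//B3LYP-D3(BJ)/def2-SVP in the gas phase. The same functional on the other basis set brings a 23.0 kcal/mol barrier above the separated molecules, in electronic energy at B3LYP/def2-SVP//B3LYP-D3(BJ)/def2-SVP in the gas phase. Next I write down a 14.1 kcal/mol barrier above the separated molecules, in electronic energy at PBE0-D3(BJ)/def2-TZVP//B3LYP-D3(BJ)/def2-SVP in the gas phase. Then comes a 15.3 kcal/mol barrier above the separated molecules, in electronic energy at M06-2X/6-311+G(d,p)//B3LYP-D3(BJ)/def2-SVP in the gas phase. The final single point yields a 16.3 kcal/mol barrier above the separated molecules, in electronic energy at ωB97X-D/def2-SVP//B3LYP-D3(BJ)/def2-SVP in the gas phase.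

Now the two ends of the step. The geometry's own level has a -109.1 kcal/mol reaction energy between the separate, relaxed molecules of the two sides, in electronic energy at B3LYP-D3(BJ)/def2-SVP in the gas phase. I keep the same sequence and note a -105.9 kcal/mol reaction energy between the separate, relaxed molecules of the two sides, in electronic energy at B3LYP/6-31G(d)//B3LYP-D3(BJ)/def2-SVP in the gas phase. Next stands a -105.2 kcal/mol reaction energy between the separate, relaxed molecules of the two sides, in electronic energy at B3LYP/def2-SVP//B3LYP-D3(BJ)/def2-SVP in the gas phase. Then I have a -108.1 kcal/mol reaction energy between the separate, relaxed molecules of the two sides, in electronic energy at PBE0-D3(BJ)/def2-TZVP//B3LYP-D3(BJ)/def2-SVP in the gas phase. After that comes a -110.2 kcal/mol reaction energy between the separate, relaxed molecules of the two sides, in electronic energy at M06-2X/6-311+G(d,p)//B3LYP-D3(BJ)/def2-SVP in the gas phase. The sequence closes with a -111.1 kcal/mol reaction energy between the separate, relaxed molecules of the two sides, in electronic energy at ωB97X-D/def2-SVP//B3LYP-D3(BJ)/def2-SVP in the gas phase.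

Back to the barrier, and to the shift at each level. I start again with the first single point. Going from B3LYP-D3(BJ)/def2-SVP to B3LYP/6-31G(d)//B3LYP-D3(BJ)/def2-SVP, in electronic energy in the gas phase, raises the barrier, counted from the separated molecules, by 9.2 kcal/mol. Next, going from B3LYP-D3(BJ)/def2-SVP to B3LYP/def2-SVP//B3LYP-D3(BJ)/def2-SVP, in electronic energy in the gas phase, raises the barrier, counted from the separated molecules, by 10.3 kcal/mol. Then, going from B3LYP-D3(BJ)/def2-SVP to PBE0-D3(BJ)/def2-TZVP//B3LYP-D3(BJ)/def2-SVP, in electronic energy in the gas phase, raises the barrier, counted from the separated molecules, by 1.4 kcal/mol. After that, going from B3LYP-D3(BJ)/def2-SVP to M06-2X/6-311+G(d,p)//B3LYP-D3(BJ)/def2-SVP, in electronic energy in the gas phase, raises the barrier, counted from the separated molecules, by 2.6 kcal/mol. Finally, going from B3LYP-D3(BJ)/def2-SVP to ωB97X-D/def2-SVP//B3LYP-D3(BJ)/def2-SVP, in electronic energy in the gas phase, raises the barrier, counted from the separated molecules, by 3.6 kcal/mol.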